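`FC(F)[C:9]#[N+:6][S-:1].C[C:3](C)=[CH:2]c1ccco1`

Both reactions use the same alkene, `C[C:3](C)=[CH:2]c1ccco1`, with a furan ring on C2 and two methyl groups on C3. Both join it to a three-atom unit, C9, N6 and S1, with carbon at one end and sulfur at the other. In the same step C9-C2 forms and S1-C3 forms, while C2-C3 drops to a single bond and C9-N6 drops to a double bond. The product is a five-membered ring holding sulfur, nitrogen and three carbons.

One thing differs: the group on C9. In `FC(F)[C:9]#[N+:6][S-:1]` it is difluoromethyl, and in `C[C:9]#[N+:6][S-:1]` it is methyl. That group sits directly on a reacting atom: C9 gains a new bond to C2, and C9 itself stands two bonds from S1, where the other new bond starts.

Swapping that one group leaves me with a few plain questions. How high is the barrier in each case? What happens at C9, and what happens at S1? How evenly do the two new bonds come in? Where does the step end up?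

The barrier is the number I look for at the start. What follows is electronic energy at ωB97M-V/def2-TZVP on geometries from B3LYP-D3(BJ)/def2-SVP in the gas phase wherever nothing else is named, with each barrier counted from the separated molecules. In the calculation, from the difluoromethyl member to the methyl member the barrier in electronic energy above the separated molecules at ωB97M-V/def2-TZVP//B3LYP-D3(BJ)/def2-SVP in the gas phase goes up by 3.8 kcal/mol, from 7.5 kcal/mol to 11.3 kcal/mol.

Next I put the two transition states side by side. The charges are IAO charges and the bond orders are of Wiberg's kind, in the IAO basis, at B3LYP-D3(BJ)/def2-SVP. The transition state is early in both members, and the two members are about the same in the mean share of their change in bond order that the two forming bonds have made, the charge on C2 and the charge on C3, all at the transition state.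

I go on to the atoms that carry a difference. Start at C9, where the group was swapped and where the bond to C2 is being made. The charge on C9 at the transition state of the difluoromethyl member, 0.06 e, is more negative than that at the transition state of the methyl member, 0.14 e. Then comes the other end of the unit, where S1 meets C3. The charge on S1 at the transition state of the difluoromethyl member, 0.02 e, is more positive than that at the transition state of the methyl member, -0.01 e.

With two new bonds made in one step, I want to know how evenly the bonds change. The synchronicity at the transition state of the difluoromethyl member, 0.92, is smaller than that at the transition state of the methyl member, 0.98. For the methyl member the two new bonds can be set against each other: S1-C3 and C9-C2 are about equally far along at the transition state of the methyl member.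

Then the other side of the barrier: where does each member end up once the ring has closed? The reaction energy in electronic energy between the separate, relaxed molecules of the two sides at ωB97M-V/def2-TZVP//B3LYP-D3(BJ)/def2-SVP in the gas phase for the difluoromethyl member, -58.4 kcal/mol, is lower than that for the methyl member, -48.0 kcal/mol.

One more look at the barriers, for setting beside the figures above. The barrier in electronic energy above the separated molecules at B3LYP-D3(BJ)/def2-SVP in the gas phase for the methyl member, 7.6 kcal/mol, is higher than that for the difluoromethyl member, 3.1 kcal/mol.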